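On the left of `CO/[CH:4]=[CH:6]/CCC/[CH:3]=[CH:5]/[CH:7]=[CH:8]/Cl>>CO[C@H:4]1[C@@H:6]2CCC[C@H:3]2[CH:5]=[CH:7][C@H:8]1Cl`, a methoxy group sits on C4 and a chlorine atom on C8, while C3 and C6 each carry one end of a chain of three methylene groups. Two bonds form, C3-C6 and C8-C4. C5-C7 rises to a double bond, and C3-C5, C7-C8 and C6-C4 each drops to a single bond. The product as drawn holds a six-membered ring with one double bond, fused to a five-membered ring. As drawn, from left to right, this step is an intramolecular Diels-Alder reaction.

At the saddle point the ring fusion is trans. That saddle point and the minima on both sides were optimised at B3LYP-D3(BJ)/def2-SVP, and every other level discussed here is a single point on those geometries. This discussion concerns this one saddle point and these levels, and it ranks none of them. What does each change of level do to the barrier, and how high is the barrier at each level? Energies are given in electronic energy at B3LYP-D3(BJ)/def2-SVP in the gas phase and a barrier is counted from the reactant at its lowest located minimum, unless something else is named.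

Two of the single points stay with the functional family of the geometry's level. From B3LYP-D3(BJ)/def2-SVP to B3LYP/6-31G(d)//B3LYP-D3(BJ)/def2-SVP the barrier, counted from the reactant at its lowest located minimum, rises by 8.9 kcal/mol (this shift includes the effect of dropping the dispersion correction); both barriers are in electronic energy in the gas phase. From B3LYP-D3(BJ)/def2-SVP to B3LYP-D3(BJ)/def2-TZVP//B3LYP-D3(BJ)/def2-SVP the barrier, counted from the reactant at its lowest located minimum, rises by 3.3 kcal/mol; both barriers are in electronic energy in the gas phase. A different functional then comes in, on the basis set of the first of those two. From B3LYP-D3(BJ)/def2-SVP to M06-2X/6-31G(d)//B3LYP-D3(BJ)/def2-SVP the barrier, counted from the reactant at its lowest located minimum, rises by 2.3 kcal/mol; both barriers are in electronic energy in the gas phase. The last two levels bring two further functionals, on the basis set of the second. From B3LYP-D3(BJ)/def2-SVP to ωB97M-V/def2-TZVP//B3LYP-D3(BJ)/def2-SVP the barrier, counted from the reactant at its lowest located minimum, rises by 5.2 kcal/mol; both barriers are in electronic energy in the gas phase. From B3LYP-D3(BJ)/def2-SVP to ωB97X-D/def2-TZVP//B3LYP-D3(BJ)/def2-SVP the barrier, counted from the reactant at its lowest located minimum, rises by 7.2 kcal/mol; both barriers are in electronic energy in the gas phase.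

What are the barriers themselves, taken in that same order of levels, with the geometry's own level at the head? The barrier in electronic energy above the reactant at its lowest located minimum in the gas phase, always with the saddle point and the minima on both sides as optimised at B3LYP-D3(BJ)/def2-SVP, comes to 28.7 kcal/mol at B3LYP-D3(BJ)/def2-SVP, 37.6 kcal/mol at B3LYP/6-31G(d), 32.0 kcal/mol at B3LYP-D3(BJ)/def2-TZVP, 31.0 kcal/mol at M06-2X/6-31G(d), 33.9 kcal/mol at ωB97M-V/def2-TZVP and 35.9 kcal/mol at ωB97X-D/def2-TZVP.

One quantity remains open: what separates reactant and product at each of these levels? The optimised structures themselves come out with a reaction energy that comes to -28.9 kcal/mol in electronic energy between the reactant and the product, each at its lowest located minimum at B3LYP-D3(BJ)/def2-SVP in the gas phase. The two single points of the same family give a reaction energy that comes to -21.5 kcal/mol in electronic energy between the reactant and the product, each at its lowest located minimum at B3LYP/6-31G(d)//B3LYP-D3(BJ)/def2-SVP in the gas phase and a reaction energy that comes to -22.5 kcal/mol in electronic energy between the reactant and the product, each at its lowest located minimum at B3LYP-D3(BJ)/def2-TZVP//B3LYP-D3(BJ)/def2-SVP in the gas phase. The next single point has a reaction energy that comes to -34.6 kcal/mol in electronic energy between the reactant and the product, each at its lowest located minimum at M06-2X/6-31G(d)//B3LYP-D3(BJ)/def2-SVP in the gas phase. The remaining pair gives a reaction energy that comes to -32.9 kcal/mol in electronic energy between the reactant and the product, each at its lowest located minimum at ωB97M-V/def2-TZVP//B3LYP-D3(BJ)/def2-SVP in the gas phase and a reaction energy that comes to -29.8 kcal/mol in electronic energy between the reactant and the product, each at its lowest located minimum at ωB97X-D/def2-TZVP//B3LYP-D3(BJ)/def2-SVP in the gas phase.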